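Question: how high is the barrier of this step at each of five levels, and how far does each number stand from the level at which the geometry was optimised?

In `CO[C:9]1=[CH:3]C[CH:2]=[CH:8]1.FC(F)C[CH:6]=[O:1]>>CO[C:9]1=[CH:8][C@@H:2]2C[C@H:3]1[C@H:6](CC(F)F)[O:1]2`, the methoxy group sits on C9, directly next to the reacting carbon C3. The other reacting ring carbon, C2, carries one hydrogen and has C8 as its neighbour. C2 and C3 belong to the same five-membered ring and are linked through its methylene group. The aldehyde carbon C6 carries one hydrogen and a chain of one methylene group ending in a carbon with two fluorines, and O1 is the aldehyde oxygen. The step drawn here, read from left to right, is a hetero-Diels-Alder reaction of a diene with a heterodienophile. Two bonds form, C3-C6 and C2-O1. C9-C8 rises to a double bond, C3-C9 drops to a single bond, C8-C2 drops to a single bond, and C6-O1 drops to a single bond.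

The saddle point and the minima on both sides were optimised at B3LYP-D3(BJ)/def2-SVP, and every other level here is a single point on those geometries. At the saddle point the reacting atoms form a ring of six atoms, and the transition state is endo. How high is the barrier at the geometry's own level? What do the single points give? Unless something else is named, an energy here is an electronic energy at B3LYP-D3(BJ)/def2-SVP in the gas phase and a barrier is counted from the separated molecules.

For this saddle point the calculation gives a barrier of 10.8 kcal/mol above the separated molecules, in electronic energy at B3LYP-D3(BJ)/def2-SVP in the gas phase. The single points start with a barrier of 17.4 kcal/mol above the separated molecules, in electronic energy at B3LYP/6-31G(d)//B3LYP-D3(BJ)/def2-SVP in the gas phase. The next one brings a barrier of 14.1 kcal/mol above the separated molecules, in electronic energy at B3LYP-D3(BJ)/def2-TZVP//B3LYP-D3(BJ)/def2-SVP in the gas phase. Two single points remain, and the first of them yields a barrier of 12.3 kcal/mol above the separated molecules, in electronic energy at M06-2X/6-31G(d)//B3LYP-D3(BJ)/def2-SVP in the gas phase. The final one yields a barrier of 14.0 kcal/mol above the separated molecules, in electronic energy at M06-2X/6-311+G(d,p)//B3LYP-D3(BJ)/def2-SVP in the gas phase.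

Now the reaction energies, level by level in the same order. The optimised minima give a reaction energy that comes to -14.9 kcal/mol between the separate, relaxed molecules of the two sides, in electronic energy at B3LYP-D3(BJ)/def2-SVP in the gas phase. The first single point brings a reaction energy that comes to -8.5 kcal/mol between the separate, relaxed molecules of the two sides, in electronic energy at B3LYP/6-31G(d)//B3LYP-D3(BJ)/def2-SVP in the gas phase. Next stands a reaction energy that comes to -8.3 kcal/mol between the separate, relaxed molecules of the two sides, in electronic energy at B3LYP-D3(BJ)/def2-TZVP//B3LYP-D3(BJ)/def2-SVP in the gas phase. The third single point yields a reaction energy that comes to -21.4 kcal/mol between the separate, relaxed molecules of the two sides, in electronic energy at M06-2X/6-31G(d)//B3LYP-D3(BJ)/def2-SVP in the gas phase. The fourth yields a reaction energy that comes to -17.2 kcal/mol between the separate, relaxed molecules of the two sides, in electronic energy at M06-2X/6-311+G(d,p)//B3LYP-D3(BJ)/def2-SVP in the gas phase.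

How far does each barrier stand from the geometry's own level? Taking the levels in the same order, with B3LYP-D3(BJ)/def2-SVP as the reference, B3LYP/6-31G(d)//B3LYP-D3(BJ)/def2-SVP gives a barrier, counted from the separated molecules, that is 6.6 kcal/mol higher, in electronic energy in the gas phase. For the next level, with B3LYP-D3(BJ)/def2-SVP as the reference, B3LYP-D3(BJ)/def2-TZVP//B3LYP-D3(BJ)/def2-SVP gives a barrier, counted from the separated molecules, that is 3.3 kcal/mol higher, in electronic energy in the gas phase. For the third, with B3LYP-D3(BJ)/def2-SVP as the reference, M06-2X/6-31G(d)//B3LYP-D3(BJ)/def2-SVP gives a barrier, counted from the separated molecules, that is 1.5 kcal/mol higher, in electronic energy in the gas phase. Finally, with B3LYP-D3(BJ)/def2-SVP as the reference, M06-2X/6-311+G(d,p)//B3LYP-D3(BJ)/def2-SVP gives a barrier, counted from the separated molecules, that is 3.2 kcal/mol higher, in electronic energy in the gas phase.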